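Question: how does `C=N/C(C)=C(/C)N` close to `CC1=NCC1(C)N`, where on the path does the transition state lie, and how high is the barrier?

Start with the groups on the reacting atoms, as drawn in `C/[C:1]([N:7]=[CH2:6])=[C:4](\C)N>>C[C:1]1=[N:7][CH2:6][C:4]1(C)N`. C6 is an unsubstituted methylene end, doubly bonded to N7. N7 is singly bonded to C1, which carries a methyl group. C1 is doubly bonded to C4, and C4 carries a methyl group and an amino group. The chain C6, N7, C1, C4 thus holds two double bonds with a single bond between them. In the product C4-C6 forms, so a four-membered ring closes. C1-C4 drops to a single bond, C1-N7 rises to a double bond, and C6-N7 drops to a single bond. C4 ends with four single bonds: to C1, to C6, to its methyl group and to its amino group.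

The forecaster reasoned that this is a four-electron electrocyclic closure of the chain. It reasoned that the making of the new sigma bond and the shift of the pi bond are a single event, so the path should run in one stage. The forecaster thought that giving up a pi bond and the conjugation for a small ring should cost energy. The forecaster concluded that the transition state should therefore look like the product and come late. For the barrier the forecaster expected a high value for a closure of this type, and it thought that the amino group on C4 would polarise the chain and ease the closure somewhat.

Now the path itself, from the reactant end. Two conventions apply: barriers are counted from the minimum at the reactant end of the path; unless something else is named they are given in electronic energy, in the gas phase, at B3LYP-D3(BJ)/def2-SVP, and bond orders are Wiberg bond orders in the IAO basis and charges are IAO charges. The distance to watch is the one between the two chain ends. 26% into the stretch of the path in which the bonds change, the electronic energy at B3LYP-D3(BJ)/def2-SVP in the gas phase stands at 25.0 kcal/mol above the minimum at the reactant end of the path; C4-C6 is 2.61 Å long (bond order 0.13). Where does the top of the path come? The transition state comes at 62% of the stretch of the path in which the bonds change. At that top the path shows a barrier of 42.3 kcal/mol in electronic energy above the minimum at the reactant end of the path at B3LYP-D3(BJ)/def2-SVP in the gas phase. A single-point energy on the same geometries yields a barrier of 43.7 kcal/mol in electronic energy above the minimum at the reactant end of the path at ωB97M-V/def2-TZVP//B3LYP-D3(BJ)/def2-SVP in the gas phase. On the height, the blind forecast of 36.0 kcal/mol for the barrier in electronic energy above the minimum at the reactant end of the path at B3LYP-D3(BJ)/def2-SVP in the gas phase came out 6.3 kcal/mol too low. Regarding the place of the saddle point, the blind forecast that the transition state would be late does not hold: judged by how far the bond changes have come, the transition state is central. Beyond the top, look again at the two ends, now close to the end of the stretch. 96% into the stretch of the path in which the bonds change, the electronic energy at B3LYP-D3(BJ)/def2-SVP in the gas phase stands at 23.0 kcal/mol above the minimum at the reactant end of the path; C4-C6 is 1.79 Å long (bond order 0.88). The blind forecast that the path would run in one stage holds: the path has a single stage.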